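How far along its path does the saddle point of this step lie, and does this step go with the others of its class?

Let us start at the reactant end of the path, where every bond is as drawn on the left of the arrow: `[BH3-:3][NH3+:5].COC(=O)C[N:9]=[C:8](C)C>>[BH2:3][NH2:5].COC(=O)C[NH:9][CH:8](C)C`. As drawn, from left to right, this step is a transfer of two hydrogens from an amine borane to an imine.

Take the left side one molecule at a time. The amine borane has two heavy atoms, the boron B3 and the nitrogen N5, joined by the bond B3-N5. It is drawn with a negative formal charge on B3 and a positive formal charge on N5. B3 carries three hydrogens, and H3 is the one of them that reacts. N5 also carries three hydrogens, and H5 is the one that reacts there. The other two hydrogens on each atom stay in place through the step.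

Now look at the imine, the second molecule. Its reacting atoms are C8 and N9, joined by a double bond. C8 carries two methyl groups and no hydrogen. N9 carries a methylene carbon and no hydrogen either. That methylene carbon stands between N9 and the ester group, which is a methyl ester.

Next, read across the arrow, and you will see that two bonds form and two break. At the nitrogen of the imine, H5-N9 forms. H5 comes from N5, so H5-N5 breaks. At the carbon of the imine, H3-C8 forms. H3 comes from B3, so B3-H3 breaks. Each of the two hydrogens changes partner: H5 goes from one nitrogen to another, and H3 goes from boron to carbon. C8-N9 drops to a single bond. On the right, C8 carries its two methyl groups, the former H3 and N9, while N9 carries the former H5, C8 and the methylene carbon. The ester group is drawn unchanged. B3-N5 is drawn as a single bond on both sides of the arrow, and the right side shows no formal charge on B3 or N5, each of which carries two hydrogens there.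

How far a bond has come means the share that it has made of its change in Wiberg bond order between the path's two ends; energies are electronic, at B3LYP-D3(BJ)/def2-SVP, in the gas phase, counted from the complex of the two partners. The barrier comes to 19.5 kcal/mol, the reaction energy to -18.5 kcal/mol. The saddle point has H5-N9 at 1.32 Å (bond order 0.43), H3-C8 at 1.56 Å (bond order 0.30), H5-N5 at 1.27 Å (bond order 0.47) and B3-H3 at 1.34 Å (bond order 0.62). At the saddle point the four forming and breaking bonds have come 39% of their way on the mean; its class, 57 steps computed alike, has a median of 38%, with eight of ten from 36% to 41%: this step lies inside that span. These steps split at their median reaction energy, -19.8 kcal/mol: the more downhill half has its saddle points at a median of 39%, the other half at 38%: within a point of each other: in this class the two halves do not part; this step is of the less downhill half. Three classes, computed alike and ordered by their median reaction energies, each with that median and, behind it, the median of how far the bonds have come at its saddle points: a Diels-Alder reaction, 3,898 steps: -35.0 kcal/mol, 35%; this step's class, 57 steps: -19.8 kcal/mol, 38%; a [2+2] cycloreversion of a beta-lactam to an alkene and an isocyanate, 36 steps: +13.8 kcal/mol, 66%. Eight of ten or more of the steps of this step's class keep within 3 points of its median; allow for as much on a next step of the class.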